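On the alkene `C/[CH:6]=[CH:9]\C1OCCO1`, C6 carries a methyl group and C9 carries a cyclic acetal, a five-membered ring with two oxygens, and these two groups stand cis. The other partner, `[CH:8]#[N+:1][CH2-:2]`, has N1 in the middle and bears hydrogens alone on its end carbons C8 and C2. Written out in full, the step is `[CH:8]#[N+:1][CH2-:2].C/[CH:6]=[CH:9]\C1OCCO1>>C[C@@H:6]1[CH:8]=[N:1][CH2:2][C@@H:9]1C1OCCO1`. Two bonds form, C8-C6 and C2-C9, and C6-C9 drops to a single bond. A five-membered ring closes, and that ring holds one carbon-nitrogen double bond.

As drawn, from left to right, this step is a 1,3-dipolar cycloaddition of a nitrile ylide to an alkene.

From the structures alone, one would expect this dipole to be very reactive. The forecaster reasoned that its filled frontier orbital lies high and that its gap to the alkene's empty orbital is small. The forecaster judged that the methyl group and the acetal would do little through orbital energies. It reasoned that both cis groups would push the barrier up, since both would have to be approached by the ends of the dipole. The forecaster expected the step to release energy, since two strong sigma bonds would replace two weaker pi bonds and the charge separation of the dipole would be discharged. It thought the two groups would trim that release modestly.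

To put numbers on the step: here the level is ωB97M-V/def2-TZVP//B3LYP-D3(BJ)/def2-SVP in the gas phase, energies are told in electronic energy and a barrier is measured from the separated molecules, save where something else is named. The calculation finds a 6.1 kcal/mol barrier above the separated molecules, in electronic energy at ωB97M-V/def2-TZVP//B3LYP-D3(BJ)/def2-SVP in the gas phase. The blind forecast of 7.0 kcal/mol for the barrier in electronic energy above the separated molecules at ωB97M-V/def2-TZVP//B3LYP-D3(BJ)/def2-SVP in the gas phase proved 0.9 kcal/mol too high, which counts as a hit.

Bare electronic energy is one kind of energy among several. Zero-point energy is the vibrational energy that a molecule keeps even in its lowest state. With that term included, the step has a 7.5 kcal/mol barrier above the separated molecules, in electronic energy with zero-point energy at ωB97M-V/def2-TZVP//B3LYP-D3(BJ)/def2-SVP in the gas phase. Enthalpy comes next, with a 6.9 kcal/mol barrier above the separated molecules, in enthalpy at ωB97M-V/def2-TZVP//B3LYP-D3(BJ)/def2-SVP in the gas phase. Free energy brings a 19.6 kcal/mol barrier above the separated molecules, in free energy (harmonic, 1 atm) at ωB97M-V/def2-TZVP//B3LYP-D3(BJ)/def2-SVP in the gas phase. A different treatment of the low modes brings a 19.8 kcal/mol barrier above the separated molecules, in free energy (low modes after Grimme, 1 atm) at ωB97M-V/def2-TZVP//B3LYP-D3(BJ)/def2-SVP in the gas phase. A change of standard state leaves a 17.7 kcal/mol barrier above the separated molecules, in free energy (harmonic, 1 M) at ωB97M-V/def2-TZVP//B3LYP-D3(BJ)/def2-SVP in the gas phase and a 17.9 kcal/mol barrier above the separated molecules, in free energy (low modes after Grimme, 1 M) at ωB97M-V/def2-TZVP//B3LYP-D3(BJ)/def2-SVP in the gas phase.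

The count can also start from the complex that the two partners form. From there the calculation has a 10.6 kcal/mol barrier above the complex of the two partners, in electronic energy at ωB97M-V/def2-TZVP//B3LYP-D3(BJ)/def2-SVP in the gas phase. The same starting point in free energy carries a 12.6 kcal/mol barrier above the complex of the two partners, in free energy (low modes after Grimme, 1 M) at ωB97M-V/def2-TZVP//B3LYP-D3(BJ)/def2-SVP in the gas phase.

Now to where the step leads. The path ends with a reaction energy that comes to -73.7 kcal/mol between the minima at the two ends of the path, in electronic energy at ωB97M-V/def2-TZVP//B3LYP-D3(BJ)/def2-SVP in the gas phase. The geometry method has a reaction energy that comes to -66.0 kcal/mol between the minima at the two ends of the path, in electronic energy at B3LYP-D3(BJ)/def2-SVP in the gas phase. The step also has a reaction energy that comes to -78.2 kcal/mol between the separate, relaxed molecules of the two sides, in electronic energy at ωB97M-V/def2-TZVP//B3LYP-D3(BJ)/def2-SVP in the gas phase. The blind forecast of -65.0 kcal/mol for the reaction energy in electronic energy between the separate, relaxed molecules of the two sides at ωB97M-V/def2-TZVP//B3LYP-D3(BJ)/def2-SVP in the gas phase proved 13.2 kcal/mol too high.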